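Question: how high is the barrier of the step `[Cl:5][C:8][Cl:1].CC(C)(c1cccc(C(F)(F)F)c1)[C:7]#[CH:9]>>CC(C)(c1cccc(C(F)(F)F)c1)[C:7]1=[CH:9][C@@:8]1([Cl:5])[Cl:1]`, and what does that height depend on? Answer: C8 carries two chlorine atoms, Cl1 and Cl5, and nothing else. On the triple bond, C9 carries one hydrogen. C7 carries a quaternary carbon with two methyl groups and an aryl ring, and that ring bears the trifluoromethyl group. C8-C9 and C8-C7 are the two new bonds. The product is drawn with a three-membered ring that holds a double bond.

The step drawn here, read from left to right, is an addition of a singlet carbene to an alkyne (a cyclopropene forms).

The forecaster reasoned that the carbene would act as an electrophile toward the triple bond. It reasoned that the tertiary alkyl group on C7 should lower the barrier somewhat, but that its size should hinder the approach. The trifluoromethyl group was expected to reach the reacting atoms only weakly. The forecaster expected a triple bond to be a poorer partner than a double bond, since the alkyne would have to bend. For the energy of the whole step, the forecaster reasoned that two new carbon-carbon bonds would outweigh the one pi bond consumed. It expected the cost of a three-membered ring with a double bond to take back part of that gain.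

Now to the calculation: barriers are counted from the separated molecules; unless something else is named they are given in electronic energy, in the gas phase, at ωB97M-V/def2-TZVP//B3LYP-D3(BJ)/def2-SVP. The bare electronic energy comes first, with a barrier in electronic energy above the separated molecules at ωB97M-V/def2-TZVP//B3LYP-D3(BJ)/def2-SVP in the gas phase that comes to 2.0 kcal/mol. The blind forecast of 7.0 kcal/mol for the barrier in electronic energy above the separated molecules at ωB97M-V/def2-TZVP//B3LYP-D3(BJ)/def2-SVP in the gas phase came out 5.0 kcal/mol too high.

Zero-point energy is the vibrational energy that a molecule retains in its lowest vibrational state. With that term the calculation has a barrier in electronic energy with zero-point energy above the separated molecules at ωB97M-V/def2-TZVP//B3LYP-D3(BJ)/def2-SVP in the gas phase that comes to 2.6 kcal/mol. The next kind of energy supplies a barrier in enthalpy above the separated molecules at ωB97M-V/def2-TZVP//B3LYP-D3(BJ)/def2-SVP in the gas phase that comes to 2.4 kcal/mol. The step from there to free energy brings a barrier in free energy (harmonic, 1 atm) above the separated molecules at ωB97M-V/def2-TZVP//B3LYP-D3(BJ)/def2-SVP in the gas phase that comes to 14.8 kcal/mol. A separate treatment of the low modes yields a barrier in free energy (low modes after Grimme, 1 atm) above the separated molecules at ωB97M-V/def2-TZVP//B3LYP-D3(BJ)/def2-SVP in the gas phase that comes to 15.8 kcal/mol. The choice of standard state comes last, with a barrier in free energy (harmonic, 1 M) above the separated molecules at ωB97M-V/def2-TZVP//B3LYP-D3(BJ)/def2-SVP in the gas phase that comes to 12.9 kcal/mol and a barrier in free energy (low modes after Grimme, 1 M) above the separated molecules at ωB97M-V/def2-TZVP//B3LYP-D3(BJ)/def2-SVP in the gas phase that comes to 13.9 kcal/mol.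

The count may also start from the complex that the two partners form, the minimum at the reactant end of the path. That zero gives a barrier in electronic energy above the complex of the two partners at ωB97M-V/def2-TZVP//B3LYP-D3(BJ)/def2-SVP in the gas phase that comes to 7.2 kcal/mol. Its free-energy companion is a barrier in free energy (low modes after Grimme, 1 atm) above the complex of the two partners at ωB97M-V/def2-TZVP//B3LYP-D3(BJ)/def2-SVP in the gas phase that comes to 8.5 kcal/mol.

Last comes where the step leads. The separate molecules show a reaction energy in electronic energy between the separate, relaxed molecules of the two sides at ωB97M-V/def2-TZVP//B3LYP-D3(BJ)/def2-SVP in the gas phase that comes to -68.0 kcal/mol. The blind forecast of -42.0 kcal/mol for the reaction energy in electronic energy between the separate, relaxed molecules of the two sides at ωB97M-V/def2-TZVP//B3LYP-D3(BJ)/def2-SVP in the gas phase came out 26.0 kcal/mol too high. The path shows a reaction energy in electronic energy between the minima at the two ends of the path at ωB97M-V/def2-TZVP//B3LYP-D3(BJ)/def2-SVP in the gas phase that comes to -62.8 kcal/mol. The geometry level shows a reaction energy in electronic energy between the minima at the two ends of the path at B3LYP-D3(BJ)/def2-SVP in the gas phase that comes to -67.2 kcal/mol.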